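`C[N+:7]([B-:3](F)(F)[CH2:2][C:1](c1ccccc1F)=[CH2:4])=[CH2:6]`

We have one bond to make and one to break: C4-C6 forms and C2-B3 breaks, and the whole step stands on the board as `C[N+:7]([B-:3](F)(F)[CH2:2][C:1](c1ccccc1F)=[CH2:4])=[CH2:6]>>C[N:7]([B:3](F)F)[CH2:6][CH2:4][C:1](c1ccccc1F)=[CH2:2]`. The step drawn here, read from left to right, is a transfer of the allyl group from boron to the imine carbon within the adduct of an allylborane with an imine, over a ring of six, giving an aminoborane.

Let us read the left side slowly, with the plain form `C=C(C[B-](F)(F)[N+](=C)C)c1ccccc1F` beside it. B3 carries two fluorines, the nitrogen N7 and the methylene carbon C2, and it bears the formal negative charge. N7 bears the formal positive charge; it carries a methyl group and is double-bonded to C6, a methylene end. C2 is joined to C1, C1 carries a phenyl ring with a fluorine next to the point of attachment, and C1 is double-bonded to C4, the other methylene end. Walking from C4 through C1, C2, B3 and N7 to C6, we pass six atoms, and C4 and C6 are the two ends of that chain.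

Now the right side, `[CH2:2]=[C:1]([CH2:4][CH2:6][N:7](C)[B:3](F)F)c1ccccc1F`. C6 is bonded to C4 and to N7, and B3 holds its two fluorines and N7. C1-C2 rises to a double bond, C4-C1 drops to a single bond, and N7-C6 drops to a single bond. The formal charges on B3 and N7 are gone.

Three things are open for us: how high the climb is, where on the way the transition state lies, and how the two bonds share the change between them.

Before we walk the path we fix our terms: unless something else is named, an energy here is an electronic energy at B3LYP-D3(BJ)/def2-SVP in the gas phase and a barrier is counted from the minimum at the reactant end of the path. The charges are IAO charges and the bond orders are of Wiberg's kind, in the IAO basis.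

On the path we keep one eye on C4-C6 and one on C2-B3. 24% of the way along the stretch of the path in which the bonds change, the electronic energy at B3LYP-D3(BJ)/def2-SVP in the gas phase lies 2.9 kcal/mol above the minimum at the reactant end of the path; C4-C6 measures 2.28 Å (bond order 0.27), C2-B3 measures 1.71 Å (0.74).

Where does the transition state lie? The transition state comes at 35% of the stretch of the path in which the bonds change.

How high is that saddle point? In the calculation the climb comes out as a 3.4 kcal/mol barrier above the minimum at the reactant end of the path, in electronic energy at B3LYP-D3(BJ)/def2-SVP in the gas phase. Beside that figure we set a 6.7 kcal/mol barrier above the minimum at the reactant end of the path, in electronic energy at ωB97M-V/def2-TZVP//B3LYP-D3(BJ)/def2-SVP in the gas phase.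

At this saddle point the reacting atoms form a ring of six atoms, and the ring is a chair.

How far have C4-C6 and C2-B3 changed in bond order at that transition state? At the transition state the two forming and breaking bonds stand, on average, at 30% of their change in bond order; under 40% counts as early and over 60% as late, so it is early; the per cent of the stretch measures something else, the place on the way.

And do C4-C6 and C2-B3 change together, or one after the other? Along the path C4-C6 changes before C2-B3. Along the path the bonds change in one stage.

We go on along the path and look again at C4-C6 and C2-B3. 74% of the way along the stretch of the path in which the bonds change, the electronic energy at B3LYP-D3(BJ)/def2-SVP in the gas phase lies 12.0 kcal/mol below the minimum at the reactant end of the path; C4-C6 measures 1.59 Å (bond order 0.92), C2-B3 measures 2.13 Å (0.24). The point at 74% of that stretch is not the path's end: its energy stands 12.7 kcal/mol above the minimum at the product end of the path. The calculation gives a reaction energy of -24.7 kcal/mol between the minima at the two ends of the path, in electronic energy at B3LYP-D3(BJ)/def2-SVP in the gas phase.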